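The reactant `[CH:2]1=[CH:3]C[C@@H:8](C2CC2)[CH:4]=[CH:1]1` is a six-membered ring with a saturated carbon, C8, that carries both the migrating hydrogen H8 and a cyclopropyl group. C8 is bonded to C4, and C4, C1, C2 and C3 make up a conjugated diene; a methylene group links C3 back to C8. In the product `[CH:1]1=[CH:2][CH2:3]C[C:8](C2CC2)=[CH:4]1` the hydrogen stands on C3. The drawn structures show what this requires. H8-C8 breaks and H8-C3 forms. C8-C4 rises to a double bond, and so does C1-C2. C4-C1 drops to a single bond, and so does C2-C3. The cyclopropyl group ends on a carbon of the new diene, and C3 becomes a saturated ring carbon.

From the structures alone, one would expect the hydrogen to pass from one terminus to the other through one cyclic arrangement of C8, C4, C1, C2, C3 and H8. The forecaster reasoned that the ring keeps the two terminal carbons near each other, so that the path should run in one stage. It reasoned that the hydrogen would be shared between the two carbons in one motion, so that neither bond to H8 should change clearly ahead of the other. The forecaster thought that the cyclopropyl group would stabilise the product through conjugation with the new diene. It thought that the same group would also support whatever radical or cationic character might develop at C8, and it expected both effects to bring the barrier down somewhat relative to the unsubstituted ring. The forecaster judged that the transition state would be central.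

To follow the path, a convention is needed: what follows is electronic energy at B3LYP-D3(BJ)/def2-SVP in the gas phase wherever nothing else is named, with each barrier counted from the minimum at the reactant end of the path. For the bonds, the charges are IAO charges and the bond orders are of Wiberg's kind, in the IAO basis. The place to look on the reactant side is the hydrogen between its two carbons: at 21% of the stretch of the path in which the bonds change the electronic energy at B3LYP-D3(BJ)/def2-SVP in the gas phase is 24.8 kcal/mol above the minimum at the reactant end of the path, with H8-C3 at 1.86 Å (bond order 0.10), H8-C8 at 1.19 Å (0.78). The top of the path is the next thing to ask about. There the calculation finds a 38.6 kcal/mol barrier in electronic energy above the minimum at the reactant end of the path at B3LYP-D3(BJ)/def2-SVP in the gas phase, and a single-point energy on the same geometry gives a 40.7 kcal/mol barrier in electronic energy above the minimum at the reactant end of the path at ωB97M-V/def2-TZVP//B3LYP-D3(BJ)/def2-SVP in the gas phase. Concerning the height, the blind forecast of 33.0 kcal/mol for the barrier in electronic energy above the minimum at the reactant end of the path at B3LYP-D3(BJ)/def2-SVP in the gas phase came out 5.6 kcal/mol too low. As to where the top lies, the blind forecast that the transition state would be central holds: judged by how far the bond changes have come, the transition state is central.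

Beyond the top the same two distances are the ones to watch: at 76% of the stretch of the path in which the bonds change the electronic energy at B3LYP-D3(BJ)/def2-SVP in the gas phase is 26.2 kcal/mol above the minimum at the reactant end of the path, with H8-C3 at 1.25 Å (bond order 0.76), H8-C8 at 1.79 Å (0.13). On the shape of the profile, the blind forecast that the path would run in one stage holds: the path has a single stage. What remains is the sequence of the two bonds to H8. The forecast that the two bonds would change together along the path is left without a verdict here.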